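The forecaster could see the structures, the bonds that change, the level, the medium and the question asked. It could see no number of the calculation. The drawing in front of it was this: `FC(F)(F)c1cccc(C[S:3][O:9][CH2:8][C:7]#[CH:4])c1>>FC(F)(F)c1cccc(C[S@@:3]([CH:4]=[C:7]=[CH2:8])=[O:9])c1`.

The step drawn here, read from left to right, is a [2,3]-sigmatropic rearrangement of a propargylic sulfenate to an allenyl sulfoxide.

What can be read off that drawing with certainty? On the left, S3 is bound to O9 and to a methylene group, which leads on to a benzene ring with a trifluoromethyl group in the meta position. From O9 the chain runs to C8, a second methylene, then to C7, which is triple-bonded to the terminal carbon C4. On the right, S3 is bound to C4 and double-bonded to O9, and C4, C7 and C8 form an allene. C4-S3 forms and C8-O9 breaks. C4-C7 drops to a double bond, and C7-C8 and O9-S3 each rise to a double bond.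

The drawing holds no energy and no distance, so anything said about those from here on is an inference. The forecaster reasoned that a strong sulfur-oxygen double bond won at the cost of a weak carbon-oxygen single bond should make the step strongly downhill. It reasoned that this thermodynamic pull would make the step facile. It argued that so exothermic a change should have a transition state resembling the reactant. The carbon-oxygen bond would be stretched only in moderation, and the new bond from S3 to C4 would still be long. Sulfur was thought to be large and soft enough to begin its contact with C4 at a distance. The forecaster concluded that the transition state would be early. It guessed one figure for the barrier and one distance for each of C4-S3 and C8-O9.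

Now the tests, and the most basic comes ahead of all the others. Is there a saddle point at all, and does one path lead across it? The optimised structure has a single imaginary frequency of 346i cm-1, and the path runs in one stage. Its reacting atoms S3, O9, C8, C7 and C4 form a ring of five atoms.

What has to be known about the bond that breaks? Its starting length, and then its stretch. The calculation starts this bond from C8-O9 at 1.43 Å at the reactant end of the path. The stretched bond appears as C8-O9 at 1.86 Å at the transition state. The forecast of 1.95 Å for C8-O9 is 0.09 Å longer than the calculated value and counts as a hit.

The bond that forms needs the same treatment, with its end point as the reference. The finished bond has C4-S3 at 1.83 Å at the product end of the path. The contact in the making is C4-S3 at 2.36 Å at the transition state. The forecast of 2.45 Å for C4-S3 is 0.09 Å longer than the calculated value and counts as a hit.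

Distances alone give no measure of bonding, so a second scale is needed. Here by bond order is meant the Wiberg bond order in the IAO basis, by charge the IAO charge, at B3LYP-D3(BJ)/def2-SVP. On that scale the calculation has C4-S3 with a bond order of 0.37 at the transition state and C8-O9 with a bond order of 0.50. The three bonds of the frame between them appear as C4-C7 with a bond order of 2.40, C7-C8 with a bond order of 1.38 and O9-S3 with a bond order of 1.13.

How far along the way does that put the two bonds? C4-S3 has covered 44% of the way to its product bond order, and C8-O9 has covered 47% of the way to its product bond order. The two forming and breaking bonds have made 45% of their change in bond order on average. The blind forecast that the transition state would be early does not hold: the saddle point is central.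

Do the two bonds differ from each other at that point? At the transition state, C8-O9 and C4-S3 are about equally far along. And the motion across the saddle point, how is it shared out? Of the stretching of the two forming and breaking bonds in the imaginary mode, C8-O9 makes up 74%, and of the stretching of the two forming and breaking bonds in the imaginary mode, C4-S3 makes up 26%.

Which atoms change their charge on the way up? For sulfur the calculation sets 0.35 e on S3 at the reactant end of the path beside 0.64 e on S3 at the transition state. The oxygen atom shows -0.50 e on O9 at the reactant end of the path beside -0.63 e on O9 at the transition state.

That leaves the energies, and they need a stated convention. Barriers are counted from the reactant at its lowest located minimum; unless something else is named they are given in electronic energy with zero-point energy, in the gas phase, at ωB97M-V/def2-TZVP//B3LYP-D3(BJ)/def2-SVP.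

What separates the two ends of the step? The balance comes to a -5.8 kcal/mol reaction energy in electronic energy with zero-point energy between the separate, relaxed molecules of the two sides at ωB97M-V/def2-TZVP//B3LYP-D3(BJ)/def2-SVP in the gas phase.

And how high is the pass between them? The calculation answers with a 22.7 kcal/mol barrier in electronic energy with zero-point energy above the reactant at its lowest located minimum at ωB97M-V/def2-TZVP//B3LYP-D3(BJ)/def2-SVP in the gas phase. The blind forecast of 18.0 kcal/mol for the barrier in electronic energy with zero-point energy above the reactant at its lowest located minimum at ωB97M-V/def2-TZVP//B3LYP-D3(BJ)/def2-SVP in the gas phase lies 4.7 kcal/mol under the calculated value.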